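In `C[C:5](=O)[C:4](C)(N)[C:2](N)=[O:9]>>C[C:5](=O)[O:9]/[C:2](N)=[C:4](\C)N`, C5-O9 forms and C4-C5 breaks. What is called its class here: steps of two public data sets, computed anew, whose bonds form, break and change in order between the same elements and in the same pattern as this one's.

The reactant is one neutral molecule. Its centre is C4, a carbon that carries four groups and no hydrogen: a methyl group, an amino group, the acetyl carbon C5 and the amide carbon C2. As drawn, the reactant specifies no configuration at C4. C5 is a ketone carbon, with its own methyl group and a double bond to its oxygen. C2 is the carbon of a primary amide, with an amino group and a double bond to O9. C5 and O9 share no bond in the reactant; three bonds separate them along the chain C5-C4-C2-O9.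

The acetyl group is the unit that changes its place: C4-C5 breaks and C5-O9 forms, while C5 keeps its methyl group and its oxygen. In the same step C2-O9 drops to a single bond and C4-C2 rises to a double bond. No hydrogen changes its place, and the amino groups stay on C2 and C4. At the saddle point the reacting atoms C5, C4, C2 and O9 form a ring of four atoms.

In the product O9 is an ester oxygen between C5 and C2, and the new double bond joins C2, which bears O9 and an amino group, to C4, which bears a methyl group and an amino group. As drawn, O9 and the methyl group on C4 lie cis across this double bond.

Electronic energies in the gas phase, barriers from the minimum at the reactant end of the path; both levels on geometries from B3LYP-D3(BJ)/def2-SVP. At M06-2X/def2-TZVP this step's barrier is 57.6 kcal/mol, at ωB97M-V/def2-TZVP 58.6 kcal/mol: a move by +1.0 kcal/mol. That move has a median of -0.4 kcal/mol in its class (241 steps computed alike) and runs from -1.3 kcal/mol to +0.7 kcal/mol in eight of ten: this step lies over the upper end of that span. A small median move, -0.4 kcal/mol: what counts on a next step of this class computed alike is the allowance, 1.1 kcal/mol around the barrier at M06-2X/def2-TZVP with the median added: it held in eight of ten or more of these steps. On this step itself 57.6 kcal/mol with the median added gives 57.2 kcal/mol, 1.4 kcal/mol from the 58.6 kcal/mol at ωB97M-V/def2-TZVP: outside that allowance; taken as it is, the barrier at M06-2X/def2-TZVP misses that at ωB97M-V/def2-TZVP by 1.0 kcal/mol; this step is itself among the 241 steps counted.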